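The forecaster had the structures, the bonds that change, the level and the medium, and nothing else: no computed number at all. It saw this step: `C[C:3]#[N+:9][CH2-:6].C[C:1](C1OCCO1)=[CH2:5]>>C[C:3]1=[N:9][CH2:6][CH2:5][C@:1]1(C)C1OCCO1`. As drawn, from left to right, this step is a 1,3-dipolar cycloaddition of a nitrile ylide to an alkene. Partner A is `[CH2-:6][N+:9]#[C:3]C`, which bears C3, C6 and N9, and partner B is `[CH2:5]=[C:1](C)C1OCCO1`, which bears C1 and C5.

What can be read off the drawing? Partner A is a chain of C3, N9 and C6, with a methyl group on C3 and a bare methylene end at C6. Partner B has a methylene end at C5, while C1 carries a methyl group and an acetal ring. The drawing also says what must change: C3-C1 and C6-C5 form, C3-N9 drops from a triple to a double bond, and C1-C5 drops to a single bond. In the product C1 bears four carbon substituents.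

What can the drawing leave open? It cannot say how high the barrier stands, how long each new bond is at the saddle point, or where on the path that point lies. Those three things have to be known, and on each the forecaster committed itself.

The forecaster reasoned that partner A would be a strongly nucleophilic dipole with its highest occupied orbital concentrated on C6, a placement that is probably mistaken, since in such a nitrile ylide the larger lobe is usually put on the nitrile carbon, C3. It expected the lowest unoccupied orbital of partner B to have its larger lobe on C5. The forecaster concluded that C6 reaching toward C5 should be the dominant interaction. The forecaster thought that C3-C1 should stay long because it creates a quaternary centre. The forecaster guessed a length for each bond, shorter for C6-C5 than for C3-C1. The forecaster reasoned that a very reactive dipole and a strongly exothermic ring closure should place the transition state early. The same two arguments should bear on the barrier, and the forecaster guessed a figure for it.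

So how high is the climb? For all that comes next, unless a sentence names something else, here is the convention: the setting, unless another is named: electronic energy, PBE0-D3(BJ)/def2-TZVP//B3LYP-D3(BJ)/def2-SVP, the gas phase, with a barrier measured from the separated molecules. The calculation finds a 3.1 kcal/mol barrier at PBE0-D3(BJ)/def2-TZVP//B3LYP-D3(BJ)/def2-SVP in the gas phase, in electronic energy, above the separated molecules. The blind forecast of 10.0 kcal/mol for the barrier in electronic energy above the separated molecules at PBE0-D3(BJ)/def2-TZVP//B3LYP-D3(BJ)/def2-SVP in the gas phase turned out 6.9 kcal/mol too high.

What does it cost the two molecules to take up the shape of the saddle point? The electronic distortion energy of partner B at B3LYP-D3(BJ)/def2-SVP in the gas phase, 5.7 kcal/mol, is smaller than that of partner A, 9.8 kcal/mol. Beside that cost stands an electronic interaction energy of -13.8 kcal/mol between the two distorted partners at the transition state at B3LYP-D3(BJ)/def2-SVP in the gas phase.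

Now the geometry, which needs one distance at a time. How far apart are the carbons of the bond at the quaternary centre? The optimised structure has C3-C1 measuring 2.46 Å at the transition state. The forecast of 2.52 Å for C3-C1 turned out 0.06 Å too long, which counts as a hit. And at the methylene ends? The same structure has C6-C5 measuring 2.52 Å. The forecast of 2.22 Å for C6-C5 turned out 0.30 Å too short. For scale, the path ends with C3-C1 measuring 1.54 Å at the product end of the path and C6-C5 measuring 1.54 Å.

A distance on its own gives no measure of how much bonding exists between two atoms, so a second quantity has to be brought in. Charges are IAO charges and bond orders are Wiberg bond orders in the IAO basis, at B3LYP-D3(BJ)/def2-SVP. The saddle point carries a bond order of 0.20 for C3-C1 at the transition state and a bond order of 0.24 for C6-C5. In the bonds already present it has a bond order of 1.66 for C1-C5 and a bond order of 1.43 for C6-N9.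

Does charge pass between the molecules on the way up? Partner A has given up 0.13 e of charge at the transition state, and partner B has taken up 0.13 e of charge at the transition state.

The last question is where the saddle point lies on the path, and for that each new bond must be set against its final value. C3-C1 stands at 21% of its change in bond order at the transition state, and C6-C5 stands at 24% of its change in bond order. The two forming bonds have made 22% of their change in bond order on average. The computed structure has a synchronicity of 0.94 at the transition state. The blind forecast that the transition state would be early holds: the saddle point is early.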